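`COc1ccc([S@:3](=[O:4])[S:2][CH3:9])cc1>>COc1ccc([S:3][OH:4])cc1.[S:2]=[CH2:9]`

`N#C[S@:3]([S:2][CH3:9])=[O:4]>>[CH2:9]=[S:2].N#C[S:3][OH:4]`

Each of the two reactions drawn here, read from left to right, is a syn elimination of a thiosulfinate over five centres, giving a thiocarbonyl compound and a sulfenic acid.

Common to the 4-methoxyphenyl member and the cyano member is the whole reacting core. In each reactant, S3 is a sulfinyl sulfur with a double bond to O4 and a single bond to S2, and S2 bears a methyl group whose carbon is C9, with H9 one of its three hydrogens. In both reactions H9-O4 forms, H9-C9 breaks and S2-S3 breaks, while C9-S2 rises to a double bond and S3-O4 drops to a single bond. The products are alike in kind: C9 and S2 leave as the thiocarbonyl compound, a methylene end double-bonded to sulfur, and S3 keeps O4, now a hydroxyl oxygen bearing the former H9, in the sulfenic acid.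

The one group that is changed is the group on S3. In the 4-methoxyphenyl member it is a benzene ring joined to S3 through a ring carbon, with a methoxy group para to the sulfur. In the cyano member it is a carbon triple-bonded to nitrogen and joined to S3 through that carbon. Either way the group is bonded directly to S3, an atom that gives up a bond, S2-S3. No bond within the group forms or breaks, and the group remains on S3 in the sulfenic acid.

Electronic energy and the level B3LYP-D3(BJ)/def2-SVP apply to every barrier here; the energies in both media rest on the geometries optimised in the gas phase; which barrier is the lower is said only for gaps over 1.0 kcal/mol; for either member a barrier is the height above the reactant at its lowest located minimum.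

In the gas phase the barrier is 18.6 kcal/mol for the 4-methoxyphenyl member and 15.8 kcal/mol for the cyano member; between the two lies a gap of 2.8 kcal/mol, the cyano member being the lower.

In a conductor-like polarizable continuum model of toluene the calculation gives 19.1 kcal/mol for the 4-methoxyphenyl member and 16.3 kcal/mol for the cyano member: the cyano member has the lower barrier, by 2.8 kcal/mol.

Set against the gas phase, the conductor-like model of toluene moves the 4-methoxyphenyl member's barrier by +0.5 kcal/mol and the cyano member's by +0.5 kcal/mol: taken as the cyano member's barrier less the 4-methoxyphenyl member's, the gap is -2.8 kcal/mol before the change and after, the same to the tenth.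

With 64 pairs of 51 reactions of this class counted, a barrier's move has a median size of 0.5 kcal/mol, a gap's move one of 0.2 kcal/mol, and eight of ten gaps move by no more than 0.4 kcal/mol; counted over the 32 pairs whose gap is called in the gas phase: the same order in the conductor-like model of toluene in 28, the other order in none, too close to call in 4; this pair is among those counted.

As for a further pair of this class, the gap in the gas phase stands for the gap in the conductor-like model of toluene, give or take 0.4 kcal/mol in eight cases of ten; a single barrier is another matter: its median move, 0.5 kcal/mol, is at least twice the gap's, 0.2 kcal/mol; how true the continuum model is lies outside these numbers.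

This pair's own move of the gap, 0.0 kcal/mol, lies within the 0.4 kcal/mol that covers eight cases of ten; the cyano member has the lower barrier in the gas phase and in the conductor-like model of toluene alike: the order holds.

How often such an estimate holds was counted on some computed cases of the class; for further cases it may hold less often.

A basis as small as def2-SVP describes oxidised sulfur poorly. B3LYP-D3(BJ)/def2-SVP puts the gas-phase barriers too low: on the same geometries ωB97M-V/def2-TZVP gives 30.4 kcal/mol for the 4-methoxyphenyl member and 28.7 kcal/mol for the cyano member.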